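`C/[N+:7]([O-:4])=[CH:2]/c1cccc(C#N)c1.CC(=O)[C:6]#[CH:5]`

Student: When people quote "the barrier" for this step, which number do they mean?

Tutor: Let us begin with the two molecules as drawn. C2 carries a hydrogen and a benzene ring with a cyano group, and it is double-bonded to N7. N7 carries a methyl group and O4; formally, N7 holds the positive charge and O4 the negative one. In the partner, a triple bond joins C5, which carries a hydrogen, to C6, which carries the acetyl group. Here is the reaction: `C/[N+:7]([O-:4])=[CH:2]/c1cccc(C#N)c1.CC(=O)[C:6]#[CH:5]>>CC(=O)[C:6]1=[CH:5][C@@H:2](c2cccc(C#N)c2)[N:7](C)[O:4]1`

The step drawn here, read from left to right, is a 1,3-dipolar cycloaddition of a nitrone to an alkyne.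

Two bonds form, C2-C5 and O4-C6, and a ring of five atoms closes: O4, C6, C5, C2 and N7. C2-N7 drops to a single bond, and C5-C6 drops to a double bond. The acetyl group now stands on C6, the ring carbon joined to O4, and the benzene ring stays on C2.

The path from left to right crosses one saddle point, yet its barrier can be quoted as several numbers. How high is it, and what happens to the number when the level of theory changes?

To fix a number, we need a convention: unless the sentence names something else, read every energy as electronic energy at ωB97M-V/def2-TZVP on geometries from B3LYP-D3(BJ)/def2-SVP in the gas phase and every barrier as measured from the separated molecules. On that footing, the step faces an 11.5 kcal/mol barrier at ωB97M-V/def2-TZVP//B3LYP-D3(BJ)/def2-SVP in the gas phase, in electronic energy, above the separated molecules.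

Now keep the geometries and change only the method that supplies the energy. Side by side, with the saddle point and the minima on both sides kept as optimised at B3LYP-D3(BJ)/def2-SVP, the barrier in electronic energy above the separated molecules in the gas phase comes to 6.8 kcal/mol at B3LYP-D3(BJ)/def2-SVP, 11.6 kcal/mol at B3LYP-D3(BJ)/def2-TZVP, 11.4 kcal/mol at M06-2X/6-311+G(d,p), 13.6 kcal/mol at ωB97X-D/def2-TZVP and 11.5 kcal/mol at ωB97M-V/def2-TZVP.

Each of three of those numbers can also be set beside the value from the method that made the geometries. Start with the same functional: set against B3LYP-D3(BJ)/def2-SVP, B3LYP-D3(BJ)/def2-TZVP//B3LYP-D3(BJ)/def2-SVP raises the barrier, counted from the separated molecules, by 4.8 kcal/mol; both barriers are in electronic energy in the gas phase. Next comes a different functional: set against B3LYP-D3(BJ)/def2-SVP, M06-2X/6-311+G(d,p)//B3LYP-D3(BJ)/def2-SVP raises the barrier, counted from the separated molecules, by 4.6 kcal/mol; both barriers are in electronic energy in the gas phase. The third comparison runs the same way: set against B3LYP-D3(BJ)/def2-SVP, ωB97X-D/def2-TZVP//B3LYP-D3(BJ)/def2-SVP raises the barrier, counted from the separated molecules, by 6.8 kcal/mol; both barriers are in electronic energy in the gas phase.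

Finally, where does the step lead? The path ends with a reaction energy of -36.3 kcal/mol at B3LYP-D3(BJ)/def2-SVP in the gas phase, in electronic energy, between the minima at the two ends of the path. The same path has a reaction energy of -41.3 kcal/mol at ωB97M-V/def2-TZVP//B3LYP-D3(BJ)/def2-SVP in the gas phase, in electronic energy, between the minima at the two ends of the path.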